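The structure is `n1c([cH:4][c:10](-[c:3]2[cH:9]cc(Cl)c[c:2]2[Cl:8])[c:5](c1C)[C:1]#N)C(NC)=O`. Starting at the methyl amide, the walk enters the six-membered pyridine ring, passes its ring nitrogen and the carbon bearing a methyl group, and reaches C10, where the bond C3-C10 leads out to a chlorine-bearing benzene ring; that bond is the moving part. The motion is a biaryl-type turn through the plane. Around C3-C10, C5 bears a cyano group, C4 bears a hydrogen, C2 bears a chlorine and C9 bears a hydrogen. The source of both energies and geometries is a neural network potential named OrbMol v2.

The forecaster, shown only the drawing and the motion, saw one real ortho substituent and one ortho hydrogen on each ring, and judged this passage the easier of those available, because the chlorine slid past H4 and H9 slid past the cyano group, keeping the substituents apart. The chlorine against H4 was counted as the main cost, a tight contact to be relieved by splaying the C3-C10 bond and bending the chlorine outward. H9 against the slim linear cyano group seemed milder, though not free, and the methyl group next to C5 was thought to buttress the cyano group toward the moving ring, adding a little to the cost. Conjugation lost at the start was not an issue, and the conjugation regained in the flat form was judged to offset the strain only slightly in these electron-poor rings. On that reckoning the forecaster placed the barrier well above that of plain biphenyl yet far from locking the axis, and pictured the minimum as strongly twisted though short of perpendicular.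

The calculation then traced the turn. In the flat form C2 lines up with C4, and C9 with C5. The twist about C3-C10 is about 60° at the outset, 0° at the top and about 60° at the finish, and the torsion angle C2-C3-C10-C5 measures 180° at the top. The guess of 66° for the twist at the start was about 6° too wide. At the top, where C2 meets C4, Cl8···H4 is down to 2.23 Å, and at the top, where C9 meets C5, H9···C1 is down to 2.04 Å. C3-C10 is 1.48 Å at the outset, 1.51 Å at the top and 1.48 Å at the finish, and the angle C3-C10-C4 goes from 121° at the outset to 122° at the top and to 121° at the finish.

Energies are gas-phase electronic energy, measured from the first minimum, except where stated. The turn involves a climb of 13.0 kcal/mol in electronic energy to the saddle point, alongside a free energy barrier of 14.2 kcal/mol at 298 K (low modes treated after Grimme). The path started from one initial conformer. For the barrier in electronic energy the forecast came to 9.0 kcal/mol, 4.0 kcal/mol too low. The potential imitates ωB97M-V/def2-TZVPD. The end lies at 0.0 kcal/mol in electronic energy against the start, which counts as level, and the free energy of the step at 298 K comes to -0.1 kcal/mol. The passage with C2 facing C5 was not computed.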